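Given `CC[c:3]1o[cH:4][cH:6][cH:7]1` and `CC/[CH:8]=[N:9]/C`, which way round does the carbon-nitrogen double bond of the second molecule add across the five-membered ring of the first?

The ring carries its ethyl group on C3. C4 is the other carbon bonded to the ring oxygen, and it bears a hydrogen. The partner has an ethyl group on C8 and a methyl group on N9. The meta orientation joins C8 to C4 and N9 to C3: `CC[c:3]1o[cH:4][cH:6][cH:7]1.CC/[CH:8]=[N:9]/C>>CC[C@@:3]12O[C@@H:4]([CH:6]=[CH:7]1)[C@@H:8](CC)[N:9]2C`. The ortho orientation joins C8 to C3 and N9 to C4: `CC[c:3]1o[cH:4][cH:6][cH:7]1.CC/[CH:8]=[N:9]/C>>CC[C@@:3]12O[C@@H:4]([CH:6]=[CH:7]1)[N:9](C)[C@H:8]2CC`. Two new bonds form either way. In both orientations C6-C7 rises to a double bond, C4-C6 and C3-C7 each drop to a single bond, and C8-N9 drops to a single bond. The ring oxygen stays bonded to C3 and C4, and every product keeps the methyl group on N9 and an ethyl group on each of C3 and C8.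

Each orientation comes in an endo and an exo form, giving four paths: endo meta, endo ortho, exo meta and exo ortho. At each transition state the reacting atoms form a ring of six atoms. Which orientation has the lower barrier, and does the choice of endo or exo matter to it? How far has each new bond come at its transition state?

The bond orders are of Wiberg's kind, in the IAO basis and the charges are IAO charges, at B3LYP-D3(BJ)/def2-SVP. Starting with the meta orientation, C4-C8 has made 60% of its change in bond order at the transition state of the endo meta path, while C3-N9 has made 37% of its change in bond order. In its exo form, C4-C8 has made 55% of its change in bond order at the transition state of the exo meta path, while C3-N9 has made 42% of its change in bond order. Turning to the ortho orientation, C3-C8 has made 55% of its change in bond order at the transition state of the endo ortho path, while C4-N9 has made 43% of its change in bond order. In its exo form, C3-C8 has made 50% of its change in bond order at the transition state of the exo ortho path, while C4-N9 has made 50% of its change in bond order.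

How high is each barrier? The setting, unless another is named: electronic energy, ωB97M-V/def2-TZVP//B3LYP-D3(BJ)/def2-SVP, the gas phase, with a barrier measured from the separated molecules. Across the four paths, in rising order of the barrier in electronic energy above the separated molecules at ωB97M-V/def2-TZVP//B3LYP-D3(BJ)/def2-SVP in the gas phase: the exo meta path, 26.0 kcal/mol; the exo ortho path, 29.4 kcal/mol; the endo ortho path, 30.7 kcal/mol, and the endo meta path, 31.2 kcal/mol, about the same. Between the two exo forms, the barrier in electronic energy above the separated molecules at ωB97M-V/def2-TZVP//B3LYP-D3(BJ)/def2-SVP in the gas phase of the exo meta path lies 3.4 kcal/mol below that of the exo ortho path. The exo meta path is favoured over the exo ortho path, of the paths computed. Set against the endo meta form, the barrier in electronic energy above the separated molecules at ωB97M-V/def2-TZVP//B3LYP-D3(BJ)/def2-SVP in the gas phase of the exo meta path lies 5.2 kcal/mol below that of the endo meta path. Set against the endo ortho form, the barrier in electronic energy above the separated molecules at ωB97M-V/def2-TZVP//B3LYP-D3(BJ)/def2-SVP in the gas phase of the endo ortho path lies 4.7 kcal/mol above that of the exo meta path.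

What sort of transition states are these? The transition state is central in all four paths. How evenly do the new bonds form? At the transition state of the endo meta path, C4-C8 is further along than C3-N9, and C3-C8 and C4-N9 are about equally far along at the transition state of the exo ortho path.

Where does the charge sit in the exo pair? The calculation has C3 with a charge of 0.26 e at the transition state of the exo meta path and N9 with a charge of -0.34 e. Beside that stand C3 with a charge of 0.18 e at the transition state of the exo ortho path and N9 with a charge of -0.30 e.

Now the products. The calculation finds a reaction energy on the endo meta path of -2.0 kcal/mol in electronic energy between the separate, relaxed molecules of the two sides at ωB97M-V/def2-TZVP//B3LYP-D3(BJ)/def2-SVP in the gas phase. Next comes a reaction energy on the endo ortho path of -3.2 kcal/mol in electronic energy between the separate, relaxed molecules of the two sides at ωB97M-V/def2-TZVP//B3LYP-D3(BJ)/def2-SVP in the gas phase. Then comes a reaction energy on the exo meta path of -4.2 kcal/mol in electronic energy between the separate, relaxed molecules of the two sides at ωB97M-V/def2-TZVP//B3LYP-D3(BJ)/def2-SVP in the gas phase. The fourth is a reaction energy on the exo ortho path of -2.5 kcal/mol in electronic energy between the separate, relaxed molecules of the two sides at ωB97M-V/def2-TZVP//B3LYP-D3(BJ)/def2-SVP in the gas phase.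

Back to the exo pair, this time with the method that produced the geometries. It gives a 23.3 kcal/mol barrier in electronic energy above the separated molecules at B3LYP-D3(BJ)/def2-SVP in the gas phase on the exo meta path. Beside it stands a 26.9 kcal/mol barrier in electronic energy above the separated molecules at B3LYP-D3(BJ)/def2-SVP in the gas phase on the exo ortho path.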